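`[Rh+2:2]<-1<-2<-3<-4(<-[n:3]5c(cc(cc5-c5ccc(O)c[cH:4]5)C(O)=O)CNc5ccc(F)cc5C)([O:6]C(C(C)(C)C)=[O:1])<-[c]5([c]4([c]3([c]2(C)[c-]51C)C)C)C`

A: The organic partner is a pyridine held on rhodium Rh2 through its ring nitrogen N3. The carbon on one side of N3 carries a hydroxyphenyl ring, the carbon on the other side carries an aminomethyl arm whose nitrogen bears a phenyl ring with fluorine and methyl, and a carboxylic acid sits opposite N3.

B: The step, from start to end, reads `[Rh+2:2]<-1<-2<-3<-4(<-[n:3]5c(cc(cc5-c5ccc(O)c[cH:4]5)C(O)=O)CNc5ccc(F)cc5C)([O:6]C(C(C)(C)C)=[O:1])<-[c]5([c]4([c]3([c]2(C)[c-]51C)C)C)C>>[Rh+2:2]<-1<-2<-3<-45(<-[n:3]6c(-c7ccc(c[c:4]75)O)cc(C(=O)O)cc6CNc5c(C)cc(cc5)F)(<-[c-]5([c]4([c]3([c]1(C)[c]25C)C)C)C)<-[O:6]=C([OH:1])C(C)(C)C`. The origin of both energies and geometries is OrbMol v2 (a neural network potential).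

A: An arrow in the drawing marks a ligand atom that lends electrons to the metal, and neighbouring carbons with arrows are held side-on as one unit.

B: In the starting complex Rh2 holds pentamethylcyclopentadienyl and pivalate. The pivalate reaches Rh2 through O6, and H4 sits on C4 of the hydroxyphenyl ring.

A: At the start C4 touches Rh2, a contact that is not drawn. What changes in this step?

B: As drawn, Rh2-C4 and H4-O1 form, and C4-H4 breaks. As drawn, the step is a metalation of an aromatic carbon by rhodium, with the proton passed to a bound carboxylate. The system is a cation with one charge, taken without a counterion.

A: The start is the form with one arm of the carboxylate free, and the cost of getting there from the chelate is left out. In the end form a five-membered ring runs through Rh2, N3 and C4, and pivalic acid holds the metal through its carbonyl oxygen O6.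

B: The forecast came first. It saw the kind of step, the drawing and a short note on the start, and no number.

A: The forecaster took the start as pre-organised, with N3 and O6 on the metal and C4 touching it, so the aryl ring paid nothing to approach and the barrier covered only the hydrogen transfer and the reorientation of the pivalate. It pictured that transfer as concerted, the metal taking electron density from carbon while O1 pulled H4 away. It weighed the electron-rich ring on the metal, which made rhodium less electrophilic, against the cationic charge and the basic pivalate, which still pointed to a low barrier, and it gave the hydroxy group, meta to C4, and the acid on the pyridine only minor roles. It added a little strain for the aminomethyl arm, which crowded the ring on the metal and twisted the chelate, and for the nearly coplanar aryl and pyridine rings that the five-membered metallacycle demanded. For the product it set a strong metal-aryl bond and the acid held through O6 against the lost anionic carboxylate bond, and it judged the step close to thermoneutral and slightly downhill. At the transition state it pictured the metal-carbon bond as nearly formed and the carbon-hydrogen bond as clearly stretched, with H4 roughly midway to O1.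

B: OrbMol v2 was fitted to ωB97M-V/def2-TZVPD; a small network taught at this level on similar steps corrected its electronic energies. Zero-point energy is missing from the electronic energies, while a hydrogen moves in this step.

A: Barriers start from the first minimum, as gas-phase electronic energy. The path crosses a saddle point 6.9 kcal/mol above the start. The path began from a single initial conformer.

B: The forecast of 12.0 kcal/mol for the barrier lay 5.1 kcal/mol too high. Counted from the start, the final form is 7.3 kcal/mol lower. The end form faces a barrier of 14.2 kcal/mol for the way back.

A: The forecast of -2.0 kcal/mol for the end minus the start came out 5.3 kcal/mol too high. How do the bonds move along the path?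

B: Rh2-C4 passes from 2.62 Å in the first minimum to 2.22 Å at the saddle point and to 2.04 Å in the second minimum. For Rh2-C4 in the transition structure the guess, 2.22 Å, equals what was computed.

A: In the first minimum C4-H4 is 1.09 Å, at the transition state 1.34 Å. The forecast of 1.36 Å for C4-H4 at the transition state ended up 0.02 Å too long.

B: H4-O1 is 1.32 Å at the saddle and 0.98 Å in the second minimum. At the saddle point the angle C4-H4-O1 comes to 164°.

A: In the first minimum Rh2-O6 is 2.05 Å, at the transition state 2.11 Å, in the second minimum 2.17 Å. At the transition state the angle N3-Rh2-C4 is 77°, in the second minimum 79°. The angle O6-Rh2-C4 is 101° at the transition state.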